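`C/[CH:4]=[CH:7]/[CH:2]=[CH2:3].CS(=O)(=O)/[CH:8]=[CH:9]/C`

Student: If a paper quotes one barrier for this cycloaddition, how high is that barrier at the other levels of theory?

Tutor: Start with the ring in which the bonds change. At the saddle point the reacting atoms C3, C2, C7, C4, C8 and C9 form a ring of six atoms, and its shape is endo. The diene is `C/[CH:4]=[CH:7]/[CH:2]=[CH2:3]`, with a methyl group on C4 and a methylene end at C3. Its partner is `CS(=O)(=O)/[CH:8]=[CH:9]/C`, where C8 bears the methylsulfonyl group and C9 a methyl group. Two bonds form: C3-C9 forms and C4-C8 forms. Inside the diene, C3-C2 drops to a single bond, C7-C4 drops to a single bond, and C2-C7 rises to a double bond. In the alkene, C9-C8 drops to a single bond. What comes out is the cyclohexene `CS(=O)(=O)[C@H:8]1[C@@H:4](C)[CH:7]=[CH:2][CH2:3][C@@H:9]1C`.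

Now to your question. The saddle point and the minima on both sides were optimised at B3LYP-D3(BJ)/def2-SVP, and each of the other levels is a single point on those structures. How high is the barrier at each level? What does each level give for the reaction energy? And which way, and by how much, does each differ from the geometry's own level? One convention before any energy: unless something else is named, an energy here is an electronic energy at B3LYP-D3(BJ)/def2-SVP in the gas phase, and a barrier is counted from the separated molecules.

Now the barriers. Keeping the structures of the saddle point and of the minima on both sides as B3LYP-D3(BJ)/def2-SVP gave them, the barrier in electronic energy above the separated molecules in the gas phase is 10.3 kcal/mol at B3LYP-D3(BJ)/def2-SVP, 17.1 kcal/mol at B3LYP-D3(BJ)/def2-TZVP, 18.6 kcal/mol at M06-2X/def2-TZVP, 9.2 kcal/mol at PBE0-D3(BJ)/def2-SVP, 14.9 kcal/mol at PBE0-D3(BJ)/def2-TZVP and 21.8 kcal/mol at ωB97X-D/def2-TZVP.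

The reaction energies belong in a paragraph of their own. At the geometry's own level the calculation finds a reaction energy of -46.5 kcal/mol in electronic energy between the separate, relaxed molecules of the two sides at B3LYP-D3(BJ)/def2-SVP in the gas phase. The next level has a reaction energy of -35.0 kcal/mol in electronic energy between the separate, relaxed molecules of the two sides at B3LYP-D3(BJ)/def2-TZVP//B3LYP-D3(BJ)/def2-SVP in the gas phase. Then stands a reaction energy of -42.2 kcal/mol in electronic energy between the separate, relaxed molecules of the two sides at M06-2X/def2-TZVP//B3LYP-D3(BJ)/def2-SVP in the gas phase. Then come two values, a reaction energy of -55.5 kcal/mol in electronic energy between the separate, relaxed molecules of the two sides at PBE0-D3(BJ)/def2-SVP//B3LYP-D3(BJ)/def2-SVP in the gas phase and a reaction energy of -45.6 kcal/mol in electronic energy between the separate, relaxed molecules of the two sides at PBE0-D3(BJ)/def2-TZVP//B3LYP-D3(BJ)/def2-SVP in the gas phase. The sixth value is a reaction energy of -42.4 kcal/mol in electronic energy between the separate, relaxed molecules of the two sides at ωB97X-D/def2-TZVP//B3LYP-D3(BJ)/def2-SVP in the gas phase.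

Only now the shifts of the barrier against the geometry's own level, in that same order of levels. Going from B3LYP-D3(BJ)/def2-SVP to B3LYP-D3(BJ)/def2-TZVP//B3LYP-D3(BJ)/def2-SVP, in electronic energy in the gas phase, raises the barrier, counted from the separated molecules, by 6.8 kcal/mol. Going from B3LYP-D3(BJ)/def2-SVP to M06-2X/def2-TZVP//B3LYP-D3(BJ)/def2-SVP, in electronic energy in the gas phase, raises the barrier, counted from the separated molecules, by 8.2 kcal/mol. Going from B3LYP-D3(BJ)/def2-SVP to PBE0-D3(BJ)/def2-SVP//B3LYP-D3(BJ)/def2-SVP, in electronic energy in the gas phase, lowers the barrier, counted from the separated molecules, by 1.1 kcal/mol. Going from B3LYP-D3(BJ)/def2-SVP to PBE0-D3(BJ)/def2-TZVP//B3LYP-D3(BJ)/def2-SVP, in electronic energy in the gas phase, raises the barrier, counted from the separated molecules, by 4.5 kcal/mol. As for the remaining level, going from B3LYP-D3(BJ)/def2-SVP to ωB97X-D/def2-TZVP//B3LYP-D3(BJ)/def2-SVP, in electronic energy in the gas phase, raises the barrier, counted from the separated molecules, by 11.5 kcal/mol.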